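In `CC(C)(C)O[C:9]([C:1](C)=[O:2])=[C:8](C)[CH3:5]>>CC(C)(C)O/[C:9](=[C:1](\C)[OH:2])[C:8](C)=[CH2:5]`, the carbonyl carbon C1 of the reactant bears a methyl group and the oxygen O2, and the neighbouring carbon C9 bears a tert-butoxy group. The step drawn here, read from left to right, is a [1,5] sigmatropic shift of hydrogen from a methyl group, cis to the carbonyl group, to the oxygen of an enone or enal, giving a dienol. The reactant is an enone in which C1 is joined to C9, C9 is double-bonded to C8, and C8 carries two methyl groups. One of these methyl carbons is C5, and H5 is one of its three hydrogens. O2 carries no hydrogen in the reactant. The reacting atoms form the chain C5, C8, C9, C1, O2, with H5 passing from one end of it to the other: H5-C5 breaks and H5-O2 forms. Along the chain, C1-O2 drops to a single bond, C8-C9 drops to a single bond, C9-C1 rises to a double bond and C5-C8 rises to a double bond. The product, an isomer of the reactant, has a hydroxyl group on C1 and a methylene end at C5. Electronic energies in the gas phase, barriers from the reactant at its lowest located minimum; both levels on geometries from B3LYP-D3(BJ)/def2-SVP. At M06-2X/def2-TZVP this step's barrier is 29.6 kcal/mol, at ωB97M-V/def2-TZVP 29.9 kcal/mol: a move by +0.3 kcal/mol. In its class 225 steps are computed alike, median move +0.5 kcal/mol; the middle eight tenths reach from +0.2 kcal/mol to +0.8 kcal/mol: this step lies inside that span. What carries over to a next step computed alike is the barrier at M06-2X/def2-TZVP plus the class's median, with an allowance of 0.3 kcal/mol, as an estimate of the barrier at ωB97M-V/def2-TZVP: the sum lay that near in eight of ten or more of the steps counted. If nothing is added, this step's barrier at M06-2X/def2-TZVP is 0.3 kcal/mol off the one at ωB97M-V/def2-TZVP; the class's median added gives a sum of 30.1 kcal/mol, 0.2 kcal/mol away: within the allowance. This step belongs to the 225 steps counted.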